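In the reaction as drawn, `C[Si](C)(C)[N:3]=[N+:7]=[N-:9].CC[C:8]#[CH:1]>>CC[c:8]1[n:9][n:7][n:3]([Si](C)(C)C)[cH:1]1`, a trimethylsilyl group sits on N3 of the azide, an ethyl group sits on C8 of the alkyne, and C1 carries a hydrogen. As drawn, from left to right, this step is a 1,3-dipolar cycloaddition of an azide to an alkyne. The azide `C[Si](C)(C)[N:3]=[N+:7]=[N-:9]` is a chain of three nitrogens in which N3, the atom bonded to silicon, is joined to N7 and N7 to the end atom N9; N7 bears the formal positive charge and N9 the formal negative charge. The alkyne `CC[C:8]#[CH:1]` is terminal: C1 is the outer carbon of the triple bond C1-C8, and C8 is the inner one. Two bonds form between the molecules: N3-C1 joins the silylated nitrogen to the carbon with the hydrogen, and N9-C8 joins the end nitrogen to the carbon with the ethyl group. The product `CC[c:8]1[n:9][n:7][n:3]([Si](C)(C)C)[cH:1]1` is a triazole, a five-membered ring of N3, N7, N9, C8 and C1 that carries no formal charge. In it, C1-C8 is a ring bond, and N3-N7 and N7-N9, drawn double in the azide, are ring bonds as well. One level serves throughout, B3LYP-D3(BJ)/def2-SVP, and the energies are electronic; the zero of every barrier is the separated molecules; nothing was optimised in a solvent model: the gas-phase geometries are kept, and the energy in such a model is computed on them as they are. This step's barrier stands at 17.2 kcal/mol in the gas phase and at 18.4 kcal/mol in a conductor-like polarizable continuum model of toluene: the change of medium shifts the barrier by +1.2 kcal/mol. Among the steps counted for the class, 486 in all, the shift of the barrier has +1.1 kcal/mol as its median and +0.6 kcal/mol to +1.7 kcal/mol as the span of eight in ten; this step, itself counted, lies within that span. For a further step that belongs to this class, the barrier in the conductor-like model of toluene is estimated as the one in the gas phase plus 1.1 kcal/mol; the margin on that is 0.6 kcal/mol (so far does the span reach from its median); the margin takes up the spread of the shift: how near a continuum model comes to a real solvent is another matter; more than half of the median shift is margin here (0.6 kcal/mol of 1.1 kcal/mol): the direction carries to a further step, the size much less so. Carried out on this step, the rule gives 17.2 kcal/mol plus 1.1 kcal/mol, that is 18.3 kcal/mol; the calculation in the conductor-like model of toluene gives 18.4 kcal/mol; the gap, 0.1 kcal/mol, lies inside the margin; the barrier in the gas phase, left as it is, lies 1.2 kcal/mol from the value computed in the conductor-like model of toluene.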